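Bonds to make in `N#CC[C:3](CC#N)=[S+:9][O-:1].C[C:7]#[C:5]c1ncco1>>C[C:7]1=[C:5](c2ncco2)[C:3](CC#N)(CC#N)[S:9][O:1]1`: C3-C5 and O1-C7, two new ones. Nothing breaks outright. C3-S9 drops to a single bond, and C5-C7 drops to a double bond. C3 carries two cyanomethyl groups and is joined to S9, which bears O1; as drawn, S9 has the plus charge and O1 the minus charge. On the other partner, C5 bears the oxazole ring and C7 the methyl group. In the product, C3, C5, C7, O1 and S9 make a five-membered ring with no formal charges left. As drawn, from left to right, this step is a 1,3-dipolar cycloaddition of a sulfine (a thiocarbonyl oxide) to an alkyne.

The saddle point and the minima on both sides were optimised at B3LYP-D3(BJ)/def2-SVP in gas phase, and every other level here is a single point on those geometries. At the saddle point the reacting atoms form a ring of five atoms. How high is the saddle point at the level of the geometry? What do the other levels give for it? And how far does each of their barriers stand from the number at the level of the geometry?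

A note for later: energies are given in electronic energy at B3LYP-D3(BJ)/def2-SVP in the gas phase, unless something else is named, and a barrier is counted from the complex of the two partners. On these structures the step has a barrier of 20.8 kcal/mol in electronic energy above the complex of the two partners at B3LYP-D3(BJ)/def2-SVP in the gas phase.

Now the single points, one functional after another and, within each, one basis set after another. The saddle point stands at a barrier of 25.7 kcal/mol in electronic energy above the complex of the two partners at B3LYP-D3(BJ)/def2-TZVP//B3LYP-D3(BJ)/def2-SVP in the gas phase. For the second functional, the calculation has a barrier of 24.9 kcal/mol in electronic energy above the complex of the two partners at ωB97X-D/def2-SVP//B3LYP-D3(BJ)/def2-SVP in the gas phase. The same functional with its other basis set comes to a barrier of 25.8 kcal/mol in electronic energy above the complex of the two partners at ωB97X-D/6-311+G(d,p)//B3LYP-D3(BJ)/def2-SVP in the gas phase.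

Next, the closed ring against the starting complex, level by level. The step as drawn carries a reaction energy of -53.7 kcal/mol in electronic energy between the minima at the two ends of the path at B3LYP-D3(BJ)/def2-SVP in the gas phase. On the single points, it carries a reaction energy of -38.9 kcal/mol in electronic energy between the minima at the two ends of the path at B3LYP-D3(BJ)/def2-TZVP//B3LYP-D3(BJ)/def2-SVP in the gas phase. Next in line stands a reaction energy of -59.7 kcal/mol in electronic energy between the minima at the two ends of the path at ωB97X-D/def2-SVP//B3LYP-D3(BJ)/def2-SVP in the gas phase. The third of these single points has a reaction energy of -53.6 kcal/mol in electronic energy between the minima at the two ends of the path at ωB97X-D/6-311+G(d,p)//B3LYP-D3(BJ)/def2-SVP in the gas phase.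

Now the shifts in the barrier, each against the level of the geometry, in the same order of levels. Start with the single point that keeps the functional: in electronic energy in the gas phase, the change from B3LYP-D3(BJ)/def2-SVP to B3LYP-D3(BJ)/def2-TZVP//B3LYP-D3(BJ)/def2-SVP raises the barrier, counted from the complex of the two partners, by 4.9 kcal/mol. Turn to the other functional: in electronic energy in the gas phase, the change from B3LYP-D3(BJ)/def2-SVP to ωB97X-D/def2-SVP//B3LYP-D3(BJ)/def2-SVP raises the barrier, counted from the complex of the two partners, by 4.1 kcal/mol. Then comes the remaining basis set: in electronic energy in the gas phase, the change from B3LYP-D3(BJ)/def2-SVP to ωB97X-D/6-311+G(d,p)//B3LYP-D3(BJ)/def2-SVP raises the barrier, counted from the complex of the two partners, by 5.0 kcal/mol. Outside that comparison, ωB97M-V/def2-TZVP, which benchmarks usually find more accurate, gives this step a barrier of 26.9 kcal/mol and a reaction energy of -48.0 kcal/mol on the same geometries.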